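I start with what is drawn. The dipole is `[CH2:3]=[N+:7](C)[N-:5]C(C)=O`. N5 carries the acetyl group and a formal minus charge. N7 sits next to it, with a methyl group and a formal plus charge. C3 is a bare methylene, double-bonded to N7. The two reacting ends of the dipole are C3 and N5, with N7 between them. The partner is `[CH:1]#[C:8]Br`. C8 bears the bromine. C1 bears a hydrogen. A triple bond joins them.

Two ends meet two ends, which gives two pairings. The substituted carbon at nitrogen path is `CC(=O)[N-:5][N+:7](C)=[CH2:3].Br[C:8]#[CH:1]>>CC(=O)[N:5]1[N:7](C)[CH2:3][CH:1]=[C:8]1Br`. Here C3-C1 forms and N5-C8 forms. C8 keeps its bromine and is now bonded to N5, in the product `CC(=O)N1C(Br)=CCN1C`. The substituted carbon at carbon path is `CC(=O)[N-:5][N+:7](C)=[CH2:3].Br[C:8]#[CH:1]>>CC(=O)[N:5]1[N:7](C)[CH2:3][C:8](Br)=[CH:1]1`. Here C3-C8 forms and N5-C1 forms, and the product is `CC(=O)[N:5]1[CH:1]=[C:8](Br)[CH2:3][N:7]1C`. Either product is a five-membered ring. On both paths C3-N7 drops to a single bond, and the triple bond of the partner becomes a double bond.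

Which pairing would one expect from these structures? The forecaster mistook C3 for the nucleophilic end of the dipole, which in an azomethine imine like this one is the end nitrogen, N5. It wrongly reasoned that the acyl group would make N5 the less nucleophilic end; that group tempers N5 but does not reverse the ranking. It thought that donation from the bromine into the triple bond would concentrate the empty-orbital coefficient on C1, which is probably mistaken, as such donation tends to enlarge the filled-orbital coefficient there instead. On the forecaster's view, C1 should then be the electrophilic end of the alkyne. The forecaster expected that C3 on C1 would be the electronically favoured pairing. On the forecaster's premises, the rival pairing would set the supposed best donor of the dipole against the supposed worse acceptor of the alkyne. It would also bring the bromine close to the forming C3-C8 bond. The forecaster expected that the substituted carbon at nitrogen path would have the lower barrier. The forecaster guessed a definite size for the gap between the two.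

For the energies, the level is ωB97M-V/def2-TZVP//B3LYP-D3(BJ)/def2-SVP in the gas phase and the energies are given in electronic energy, unless something else is named; a barrier is counted from the separated molecules. The blind forecast that the substituted carbon at nitrogen path would have the lower barrier does not hold: the barrier in electronic energy above the separated molecules at ωB97M-V/def2-TZVP//B3LYP-D3(BJ)/def2-SVP in the gas phase on the substituted carbon at carbon path, 12.1 kcal/mol, is lower than that on the substituted carbon at nitrogen path, 13.4 kcal/mol. On the size of the gap, the blind forecast of 2.0 kcal/mol for the gap by which the substituted carbon at nitrogen path would lie below the other, both barriers taken in electronic energy above the separated molecules at ωB97M-V/def2-TZVP//B3LYP-D3(BJ)/def2-SVP in the gas phase, came out 3.3 kcal/mol too large.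

Next come the two saddle points, one at a time. By bond order is meant the Wiberg bond order in the IAO basis, at B3LYP-D3(BJ)/def2-SVP. I begin with the pairing of C3 with C1 and N5 with C8. The transition state of this path has lengths of 2.25 Å for C3-C1 and 2.44 Å for N5-C8 at the transition state of the substituted carbon at nitrogen path. At that same point, the two forming bonds have made 23% of their change in bond order on average.

Now I turn to the pairing of C3 with C8 and N5 with C1. Here the saddle point has lengths of 2.33 Å for C3-C8 and 2.32 Å for N5-C1 at the transition state of the substituted carbon at carbon path. For this structure, the two forming bonds have made 22% of their change in bond order on average.

Now I set the two paths side by side. The substituted carbon at carbon path is favoured over the substituted carbon at nitrogen path, of the paths computed, and the barrier in electronic energy above the separated molecules at ωB97M-V/def2-TZVP//B3LYP-D3(BJ)/def2-SVP in the gas phase of the substituted carbon at nitrogen path lies 1.3 kcal/mol above that of the substituted carbon at carbon path.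

What differs between the two saddle points? I take one question at a time. How far have the forming bonds come? The mean share of their change in bond order that the two forming bonds have made at the transition state of the substituted carbon at carbon path, 22%, and that at the transition state of the substituted carbon at nitrogen path, 23%, are about the same. How evenly do the two bonds form? The synchronicity at the transition state of the substituted carbon at carbon path, 0.86, is larger than that at the transition state of the substituted carbon at nitrogen path, 0.80. Where do the saddle points stand on the way from reactants to products? The transition state is early in both paths.

Then I look at the two products. The reaction energy in electronic energy between the separate, relaxed molecules of the two sides at ωB97M-V/def2-TZVP//B3LYP-D3(BJ)/def2-SVP in the gas phase on the substituted carbon at nitrogen path, -61.5 kcal/mol, is higher than that on the substituted carbon at carbon path, -66.1 kcal/mol.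

One more look, at the level that gave the geometries. The barrier in electronic energy above the separated molecules at B3LYP-D3(BJ)/def2-SVP in the gas phase on the substituted carbon at carbon path, 7.2 kcal/mol, and that on the substituted carbon at nitrogen path, 8.1 kcal/mol, are about the same.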